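Note to self, reading the drawing of this one: `C[C:1]([C-:5](C#N)[N+:9](c1c(F)c(F)c(F)c(F)c1F)=[CH2:6])=[O:8]>>C[C:1]1=[C:5](C#N)[N:9](c2c(F)c(F)c(F)c(F)c2F)[CH2:6][O:8]1`.

C5 carries the formal minus charge, a cyano group and the acetyl carbon C1. C1 bears a methyl group and is double-bonded to O8. C5 is also bonded to N9, which carries the formal plus charge and a pentafluorophenyl ring and is double-bonded to the methylene carbon C6. So the carbonyl oxygen and the methylene end are the two atoms that have to meet.

The step drawn here, read from left to right, is a ring closure of an acyl azomethine ylide to a 4-oxazoline.

One bond forms: C6-O8. No bond breaks outright. On the drawing, C1-O8 drops to a single bond, C5-C1 rises to a double bond and N9-C6 drops to a single bond. Both formal charges are gone from the product, and the product has a five-membered ring.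

Keep the definitions in one place: the charges are IAO charges and the bond orders are of Wiberg's kind, in the IAO basis, at B3LYP-D3(BJ)/def2-SVP.

Open questions. How long is C6-O8 at the transition state, and how far has it come? How far have the drawn double and single bonds moved by then? Does the path split into stages? How high is the barrier, and where does the step end?

The optimised transition state has C6-O8 measuring 2.12 Å at the transition state, to be set beside C6-O8 measuring 1.44 Å at the product end of the path. In bond-order terms the calculation has C6-O8 with a bond order of 0.33 at the transition state. C6-O8 has made 28% of its change in bond order.

Among the bonds drawn single on one side and double on the other, the same structure has C5-C1 with a bond order of 1.29, N9-C6 with a bond order of 1.43 and C1-O8 with a bond order of 1.51.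

And the two atoms joining up: what happens to their charges on the way to the saddle point? For the methylene end, the computed pair is C6 with a charge of -0.18 e at the reactant end of the path and C6 with a charge of -0.04 e at the transition state. For the oxygen end, the pair is O8 with a charge of -0.46 e at the reactant end of the path and O8 with a charge of -0.43 e at the transition state.

Where does that put the saddle point between reactant and product? This is an early transition state.

Any stages along the way? The path has a single stage.

Now the energies, and the convention for them: energies are given in electronic energy at PBE0-D3(BJ)/def2-TZVP//B3LYP-D3(BJ)/def2-SVP in the gas phase and a barrier is counted from the minimum at the reactant end of the path, unless something else is named. The computed climb to the saddle point is a 6.0 kcal/mol barrier above the minimum at the reactant end of the path, in electronic energy at PBE0-D3(BJ)/def2-TZVP//B3LYP-D3(BJ)/def2-SVP in the gas phase. The step ends with a reaction energy that comes to -13.9 kcal/mol between the minima at the two ends of the path, in electronic energy at PBE0-D3(BJ)/def2-TZVP//B3LYP-D3(BJ)/def2-SVP in the gas phase.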